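`O=[C:3]=[CH2:2].C[Si](C)(C)[CH:1]=[C:8]=O`

Notes on a ketene pair. The only substituent near the reacting atoms is the trimethylsilyl group, and it sits on C1, the terminal carbon of the silyl ketene `C[Si](C)(C)[CH:1]=[C:8]=O`. C1 also carries one hydrogen. Its neighbour C8 is the central ketene carbon and bears an oxygen. The other partner, `[CH2:2]=[C:3]=O`, has no substituent at all: C2 is a methylene end with two hydrogens, and C3 is the central carbon with its oxygen. Written out with labels, the step is `O=[C:3]=[CH2:2].C[Si](C)(C)[CH:1]=[C:8]=O>>C[Si](C)(C)[C@@H:1]1[C:3](=O)[CH2:2][C:8]1=O`. As drawn, from left to right, this step is a [2+2] cycloaddition of two ketenes to a cyclobutane-1,3-dione.

The drawn product `C[Si](C)(C)[CH:1]1[C:3](=O)[CH2:2][C:8]1=O` has a four-membered ring with two carbonyl groups opposite each other and the silyl group on one of the two carbons between them. Reading the labels around that ring: C1 is bonded to C3 and C8, and C2 is bonded to C3 and C8. Two bonds form, C2-C8 and C3-C1. C2-C3 and C1-C8 each drops to a single bond: both are drawn double in the ketenes and single in the ring. The methylene end C2 goes to the central carbon C8, and the silyl-bearing end C1 goes to the central carbon C3. The three methyl groups on silicon and the two oxygens stay as they are, with the oxygens ending up on C3 and C8.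

What would one expect from these structures alone? The forecaster reasoned that the terminal carbon of one ketene should attack the central carbon of the other. It reasoned that the silyl group should make C1 the more nucleophilic terminus, and that C3 of the unsubstituted ketene should be the more electrophilic central carbon. So C3-C1 was expected to form first, with C2-C8 closing only afterwards. The forecaster pictured the path in two stages, C3-C1 in the first one and C2-C8 in the second. The forecaster concluded that the transition state would be early because C2-C8 would still be long there and the ring would be far from closed. The forecaster argued that the silyl group should lower the barrier relative to the reaction of two unsubstituted ketenes.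

Now the path, from the reactant end onward. Unless something else is named, an energy here is an electronic energy at B3LYP-D3(BJ)/def2-SVP in the gas phase, and a barrier is counted from the complex of the two partners. The charges are IAO charges and the bond orders are of Wiberg's kind, in the IAO basis. Two carbon pairs are worth tracking along the way: C2 with C8, and C3 with C1. Where do the atoms stand near the start of the stretch? At 2% of the stretch of the path in which the bonds change the electronic energy at B3LYP-D3(BJ)/def2-SVP in the gas phase is 14.6 kcal/mol above the complex of the two partners, with C2-C8 at 2.38 Å (bond order 0.10), C3-C1 at 2.90 Å (0.01).

Next question: where is the top of the climb, and how high is it? The transition state lies at 33% of the stretch of the path in which the bonds change. The saddle point there carries a 27.8 kcal/mol barrier in electronic energy above the complex of the two partners at B3LYP-D3(BJ)/def2-SVP in the gas phase. Beside it stands a 30.4 kcal/mol barrier in electronic energy above the complex of the two partners at ωB97M-V/def2-TZVP//B3LYP-D3(BJ)/def2-SVP in the gas phase. On the height: the blind forecast of 20.0 kcal/mol for the barrier in electronic energy above the complex of the two partners at B3LYP-D3(BJ)/def2-SVP in the gas phase lies 7.8 kcal/mol under the calculated value.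

Now the state of the two new bonds at that saddle point. At the transition state, C3-C1 is less advanced than C2-C8. The blind forecast that the transition state would be early does not hold: judged by how far the bond changes have come, the transition state is central.

Do the two new bonds change together or one after the other? The markers to compare are the places where each bond reaches the middle of its change. C2-C8 is half changed at 26% of the stretch of the path in which the bonds change, and C3-C1 is half changed at 53% of that stretch. The blind forecast that C3-C1 would change before C2-C8 along the path does not hold: along the path C2-C8 changes before C3-C1. The forecast that the path would run in two stages does not hold: along the path the bonds change in one stage.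

Past the saddle point, look again at the same two distances and bond orders. Next stop on the far side: at 51% of the stretch of the path in which the bonds change the electronic energy at B3LYP-D3(BJ)/def2-SVP in the gas phase is 23.2 kcal/mol above the complex of the two partners, with C2-C8 at 1.59 Å (bond order 0.84), C3-C1 at 2.26 Å (0.46). At 51% of that stretch the path is not yet at its end: the energy there lies 41.5 kcal/mol above the minimum at the product end of the path. The step as a whole comes with a -18.3 kcal/mol reaction energy in electronic energy between the minima at the two ends of the path at B3LYP-D3(BJ)/def2-SVP in the gas phase.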